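Student: I have seen several numbers quoted for the barrier of one and the same saddle point, so which of them is "the barrier"?

Tutor: Let us take a real case and start with the bonds, in the step `C[Se:4]c1ccco1.C[C:3](=[O:5])[O:2][OH:6]>>C[Se@@:4](c1ccco1)=[O:6].C[C:3]([OH:5])=[O:2]`. Se4-O6 and H6-O5 form, while O6-H6 and O6-O2 break. Read the two sides of the arrow and you can follow each atom. O6 starts in the peroxide link of the peracid and ends on selenium. H6 starts on O6 and ends on O5. In the carbonyl part, O2-C3 rises to a double bond and C3-O5 drops to a single bond. The methyl group and the five-membered ring on selenium carry no labels in the drawing.

The step drawn here, read from left to right, is an oxidation of a selenide to the selenoxide by a peracid.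

Now the open questions. How high is the climb from the start of this step to its saddle point? How does that number move when the method changes and the structures stay put? What happens to it when the medium changes? And where does the step end?

To answer any of these, we have to fix what a number refers to. What follows is electronic energy at ωB97M-V/def2-TZVP on geometries from B3LYP-D3(BJ)/def2-SVP in the gas phase wherever nothing else is named, with each barrier counted from the complex of the two partners.

On that footing, the calculation gives this saddle point a barrier of 23.1 kcal/mol in electronic energy above the complex of the two partners at ωB97M-V/def2-TZVP//B3LYP-D3(BJ)/def2-SVP in the gas phase.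

Next, change the method and leave the atoms where they are. Keeping the structures of the saddle point and of the minima on both sides as B3LYP-D3(BJ)/def2-SVP gave them, the barrier in electronic energy above the complex of the two partners in the gas phase is 15.0 kcal/mol at B3LYP-D3(BJ)/def2-SVP, 10.0 kcal/mol at B3LYP/6-31G(d), 17.9 kcal/mol at PBE0-D3(BJ)/def2-SVP and 23.1 kcal/mol at ωB97M-V/def2-TZVP.

The structures came from one of these levels, and each of the others can be set beside it. Set against B3LYP-D3(BJ)/def2-SVP, B3LYP/6-31G(d)//B3LYP-D3(BJ)/def2-SVP lowers the barrier, counted from the complex of the two partners, by 5.0 kcal/mol, both in electronic energy in the gas phase. On the same comparison, set against B3LYP-D3(BJ)/def2-SVP, PBE0-D3(BJ)/def2-SVP//B3LYP-D3(BJ)/def2-SVP raises the barrier, counted from the complex of the two partners, by 2.9 kcal/mol, both in electronic energy in the gas phase.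

The medium comes last, with two solvents, each under two continuum models. For the polar-named pair of entries, take them one solvent at a time. Going from the gas phase to a conductor-like polarizable continuum model of acetonitrile at B3LYP-D3(BJ)/def2-SVP, in electronic energy, lowers the barrier, counted from the complex of the two partners, by 4.2 kcal/mol. In the same solvent, going from the gas phase to the SMD (solvation model based on density) continuum model of acetonitrile at B3LYP-D3(BJ)/def2-SVP, in electronic energy, lowers the barrier, counted from the complex of the two partners, by 3.6 kcal/mol. Going from the gas phase to a conductor-like polarizable continuum model of toluene at B3LYP-D3(BJ)/def2-SVP, in electronic energy, lowers the barrier, counted from the complex of the two partners, by 2.3 kcal/mol. In that second solvent, going from the gas phase to the SMD (solvation model based on density) continuum model of toluene at B3LYP-D3(BJ)/def2-SVP, in electronic energy, lowers the barrier, counted from the complex of the two partners, by 2.0 kcal/mol.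

So your answer is this: whenever you quote the barrier of this step, name its kind of energy, its zero, its level and its medium along with it.

That leaves the question of where the step leads, with the selenoxide and the carboxylic acid on the far side of the saddle point.

The step shows a reaction energy in electronic energy between the minima at the two ends of the path at B3LYP-D3(BJ)/def2-SVP in the gas phase that comes to -34.6 kcal/mol.

The path has a reaction energy in electronic energy between the minima at the two ends of the path at ωB97M-V/def2-TZVP//B3LYP-D3(BJ)/def2-SVP in the gas phase that comes to -37.1 kcal/mol.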